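How high is the barrier in this step, and how far have its bonds moved at the top?

The step as drawn: `COC[N+:8]([B-:4](F)(F)[CH2:6][CH:5]=[CH2:7])=[CH2:9]>>COC[N:8]([B:4](F)F)[CH2:9][CH2:7][CH:5]=[CH2:6]`.

As drawn, from left to right, this step is a transfer of the allyl group from boron to the imine carbon within the adduct of an allylborane with an imine, over a ring of six, giving an aminoborane.

Reading the left side: B4 carries two fluorines, N8 and the allyl chain through C6, with a formal minus charge on B4 and a formal plus charge on N8. C7 is the terminal carbon of that chain. N8 carries the methoxymethyl group and is double-bonded to the methylene carbon C9.

Comparing with the right side, C7-C9 is the new bond and C6-B4 breaks. C5-C6 rises to a double bond. C7-C5 drops to a single bond, and N8-C9 drops to a single bond as well.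

Open questions: how long are the two reacting bonds at the saddle point, how far has each come, and does the path pause anywhere between the two ends?

Now the saddle point, where the reacting atoms form a ring of six atoms in a boat. The optimised structure has C7-C9 at 2.14 Å and C6-B4 at 1.87 Å at the transition state. For scale, the two ends of the path offer C6-B4 measuring 1.63 Å at the reactant end of the path and C7-C9 measuring 1.54 Å at the product end of the path.

Next, bond orders and charges. By bond order is meant the Wiberg bond order in the IAO basis, by charge the IAO charge, at B3LYP-D3(BJ)/def2-SVP. The saddle point has C7-C9 with a bond order of 0.42 at the transition state and C6-B4 with a bond order of 0.56. And the other bonds of the ring? The same structure carries C5-C6 with a bond order of 1.33, C7-C5 with a bond order of 1.48 and N8-C9 with a bond order of 1.40, along with B4-N8 with a bond order of 0.87.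

What happens to the charge on C9? It carries -0.06 e on C9 at the reactant end of the path, then -0.10 e on C9 at the transition state.

Progress: C7-C9 has covered 42% of the way to its product bond order, and C6-B4 has covered 35% of the way to its product bond order. The two forming and breaking bonds have made 39% of their change in bond order on average, and the transition state is early.

Does the path pause? The path has a single stage, and along the path C7-C9 and C6-B4 change together.

Now the height. Unless something else is named, an energy here is an electronic energy at ωB97M-V/def2-TZVP on geometries from B3LYP-D3(BJ)/def2-SVP in the gas phase and a barrier is counted from the reactant at its lowest located minimum. The calculation puts this step at a barrier that comes to 15.3 kcal/mol above the reactant at its lowest located minimum, in electronic energy at ωB97M-V/def2-TZVP//B3LYP-D3(BJ)/def2-SVP in the gas phase.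

And where does the step end? Its last number is a reaction energy that comes to -26.8 kcal/mol between the reactant and the product, each at its lowest located minimum, in electronic energy at ωB97M-V/def2-TZVP//B3LYP-D3(BJ)/def2-SVP in the gas phase.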